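`C/[N+:2]([O-:5])=[CH:4]/c1ccccc1Cl.C/[CH:9]=[CH:7]/C=O`

In the nitrone the central atom N2 carries a formal positive charge and bears a methyl group, the formally negative oxygen O5 and a double bond to C4. C4 holds one hydrogen and a phenyl ring with a chlorine on the ring carbon next to the point of attachment. In the alkene the double bond joins C9 and C7: C9 bears a methyl group and one hydrogen, C7 a formyl group and one hydrogen. As drawn, the reaction runs `C/[N+:2]([O-:5])=[CH:4]/c1ccccc1Cl.C/[CH:9]=[CH:7]/C=O>>C[N:2]1[O:5][C@H:7](C=O)[C@@H:9](C)[C@@H:4]1c1ccccc1Cl`. As drawn, from left to right, this step is a 1,3-dipolar cycloaddition of a nitrone to an alkene.

Two bonds form, C4-C9 and O5-C7, so the carbon with the chlorophenyl ring binds the carbon with the methyl group, and the oxygen binds the carbon with the formyl group. C4-N2 drops to a single bond, and so does C9-C7. The product is a five-membered ring holding N2, O5, C7, C9 and C4, drawn with no formal charges. Its ring carbons keep their groups: the chlorophenyl ring on C4, the methyl group on C9 and the formyl group on C7, while the methyl group on N2 also stays in place. At the transition state the reacting atoms form a ring of five atoms; the shape is exo, and s-cis at the carbonyl group on C7.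

What follows is electronic energy at B3LYP-D3(BJ)/def2-SVP in the gas phase, with each barrier counted from the complex of the two partners, wherever nothing else is named. Charges are IAO charges and bond orders are Wiberg bond orders in the IAO basis. The path runs in one stage. Where on the way does the transition state lie? The transition state lies at 49% of the stretch of the path in which the bonds change. How far have the two forming bonds come there? The two forming bonds have made 44% of their change in bond order at the transition state, on average: by that measure (under 40% early, over 60% late) it is central; where it lies on the way, in per cent of the stretch, is another measure. How high is the climb? The calculation gives the step a barrier of 18.7 kcal/mol in electronic energy above the complex of the two partners at B3LYP-D3(BJ)/def2-SVP in the gas phase, and beside it stands a barrier of 20.9 kcal/mol in electronic energy above the complex of the two partners at ωB97M-V/def2-TZVP//B3LYP-D3(BJ)/def2-SVP in the gas phase.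

Which of C4-C9 and O5-C7 has come further at the transition state? C4-C9 is further along than O5-C7 at the transition state. The atoms to watch are C4, C9, O5 and C7: at 51% of the stretch of the path in which the bonds change, the electronic energy at B3LYP-D3(BJ)/def2-SVP in the gas phase is 18.7 kcal/mol above the complex of the two partners, with C4-C9 at 1.99 Å (bond order 0.52), O5-C7 at 2.16 Å (0.34). Do C4-C9 and O5-C7 change together or one after the other? Along the path C4-C9 changes before O5-C7. In figures, C4-C9 is half changed at 48% of the stretch of the path in which the bonds change, and O5-C7 is half changed at 63% of that stretch.

Then C4-C9 and O5-C7 come into view once more: at 98% of the stretch of the path in which the bonds change, the electronic energy at B3LYP-D3(BJ)/def2-SVP in the gas phase is 2.6 kcal/mol below the complex of the two partners, with C4-C9 at 1.59 Å (bond order 0.92), O5-C7 at 1.57 Å (0.85). The point at 98% of that stretch is not the path's end: its energy stands 7.0 kcal/mol above the minimum at the product end of the path. The step has a reaction energy of -9.6 kcal/mol in electronic energy between the minima at the two ends of the path at B3LYP-D3(BJ)/def2-SVP in the gas phase. On the same geometries the more reliable ωB97M-V/def2-TZVP gives this step a reaction energy of -20.0 kcal/mol.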